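The diene `[CH2:6]=[CH:4]/[CH:8]=[CH:3]/F` carries a fluoro group on its end carbon C3, and the diene `C=C/C=C/SC` carries a methylthio group on that same carbon. Nothing else in the two reactions differs: each diene meets the aldehyde `[O:7]=[CH:2]C1CCC1`, with its cyclobutyl group on the carbonyl carbon C2. With labels on the reacting atoms, the fluoro member is drawn as `F/[CH:3]=[CH:8]/[CH:4]=[CH2:6].C1CC([CH:2]=[O:7])C1>>F[C@H:3]1[CH:8]=[CH:4][CH2:6][C@H:2](C2CCC2)[O:7]1`, and the methylthio member as `CS/[CH:3]=[CH:8]/[CH:4]=[CH2:6].C1CC([CH:2]=[O:7])C1>>CS[C@@H:3]1[CH:8]=[CH:4][CH2:6][C@@H:2](C2CCC2)[O:7]1`. Two bonds form, C6-C2 and C3-O7. The carbonyl bond C2-O7 drops to a single bond, C6-C4 and C8-C3 drop to single bonds, and C4-C8 rises to a double bond. The varied group sits directly on C3, an atom that gains a bond, whereas C6, the methylene end of the diene, lies three bonds away from C3 along the chain.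

What does the exchange between the two groups do to the barrier? How long is each new bond at the transition state, what charge stands on the atoms that bear them, and where does the step end? As a convention for this account, energies are given in electronic energy at ωB97M-V/def2-TZVP//B3LYP-D3(BJ)/def2-SVP in the gas phase and a barrier is counted from the separated molecules, unless something else is named. In the calculation, going from the methylthio member to the fluoro member raises the barrier in electronic energy above the separated molecules at ωB97M-V/def2-TZVP//B3LYP-D3(BJ)/def2-SVP in the gas phase by 1.2 kcal/mol, from 21.6 kcal/mol to 22.8 kcal/mol. The calculation holds a second pair of barriers as well: the barrier in electronic energy above the separated molecules at B3LYP-D3(BJ)/def2-SVP in the gas phase for the methylthio member, 17.3 kcal/mol, and that for the fluoro member, 18.0 kcal/mol, are about the same.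

Each member passes through a transition state in which the reacting atoms form a ring of six atoms, exo in both. For these structures, the charges are IAO charges and the bond orders are of Wiberg's kind, in the IAO basis, at B3LYP-D3(BJ)/def2-SVP. The varied group stands on C3, and the inspection opens with the bond that this carbon forms. In the optimised structures, C3-O7 at the transition state of the methylthio member, 2.18 Å, is longer than that bond at the transition state of the fluoro member, 2.02 Å. At the methylene end of the diene the new bond is C6-C2, and there C6-C2 at the transition state of the methylthio member, 1.94 Å, is shorter than that bond at the transition state of the fluoro member, 2.07 Å. Setting the two bonds against each other inside one member, C6-C2 is further along than C3-O7 at the transition state of the methylthio member.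

What charge stands on the atoms that meet in C3-O7? On this pair, the charge on C3 at the transition state of the fluoro member, 0.30 e, is more positive than that at the transition state of the methylthio member, -0.14 e, and the charge on O7 at the transition state of the fluoro member, -0.46 e, is more positive than that at the transition state of the methylthio member, -0.50 e. For the carbon pair of C6-C2, the two members are about the same in the charge on C6 and the charge on C2, all at the transition state. Along the path, the transition state is early in both members.

The step ends in a six-membered ring, `F[C@H:3]1[CH:8]=[CH:4][CH2:6][C@H:2](C2CCC2)[O:7]1` for the fluoro member and `CS[C@@H:3]1[CH:8]=[CH:4][CH2:6][C@@H:2](C2CCC2)[O:7]1` for the methylthio member. For the whole step, the reaction energy in electronic energy between the separate, relaxed molecules of the two sides at ωB97M-V/def2-TZVP//B3LYP-D3(BJ)/def2-SVP in the gas phase for the fluoro member, -37.3 kcal/mol, is lower than that for the methylthio member, -30.7 kcal/mol. Does the C6-C2 distance at the transition state go along with the barrier here?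

In this pair the lower barrier in electronic energy above the separated molecules at ωB97M-V/def2-TZVP//B3LYP-D3(BJ)/def2-SVP in the gas phase goes with the shorter C6-C2 distance at the transition state.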